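`C=CC[N+:6](=[CH2:1])[O-:4].N#C/[CH:2]=[CH:7]/C#N`

Student: What does changing the group on N6 from allyl to ethyl do to this ring-forming addition, and how high is the barrier in each case?

Tutor: Let us start with the drawing, before any energy. The allyl member runs `C=CC[N+:6](=[CH2:1])[O-:4].N#C/[CH:2]=[CH:7]/C#N>>C=CC[N:6]1[CH2:1][C@H:2](C#N)[C@@H:7](C#N)[O:4]1`. In the nitrone, N6 stands in the middle of the reacting unit: the methylene end C1 is bonded to it on one side and the oxygen O4 on the other. The alkene partner, `N#C/[CH:2]=[CH:7]/C#N`, has one cyano group on C2 and one on C7. The bonds C1-C2 and O4-C7 form, C1-N6 drops to a single bond, C2-C7 drops to a single bond, and the product `C=CC[N:6]1[CH2:1][C@H:2](C#N)[C@@H:7](C#N)[O:4]1` holds a ring of five atoms: N6, C1, C2, C7 and O4.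

Only the group on N6 changes. The ethyl member starts from the nitrone `CC[N+:6](=[CH2:1])[O-:4]` and the same alkene. Both groups are joined to N6 through a methylene carbon. The ethyl tail ends in a methyl group, the allyl tail in a double bond. The group sits on N6, next to C1 and O4, the two atoms that gain a bond, and so one atom removed from each.

What would one expect from the structures alone? The forecaster reasoned that an ethyl group should be a slightly better donor than an allyl group. It expected the ethyl nitrone to be the better partner for an alkene with two cyano groups. The forecaster mistakenly judged the group on nitrogen to be remote from the bond-forming atoms, though it sits on N6, which is bonded to both C1 and O4. The forecaster expected the two barriers to be effectively the same, with the ethyl member very slightly lower if anything.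

What follows is electronic energy at ωB97M-V/def2-TZVP on geometries from B3LYP-D3(BJ)/def2-SVP in the gas phase, with each barrier counted from the separated molecules, wherever nothing else is named. The blind forecast that the two barriers would come out about the same does not hold: the barrier in electronic energy above the separated molecules at ωB97M-V/def2-TZVP//B3LYP-D3(BJ)/def2-SVP in the gas phase for the allyl member, 4.6 kcal/mol, is lower than that for the ethyl member, 6.1 kcal/mol. On the size of the gap, the blind forecast of 0.4 kcal/mol for the gap between the two barriers in electronic energy above the separated molecules at ωB97M-V/def2-TZVP//B3LYP-D3(BJ)/def2-SVP in the gas phase came out 1.1 kcal/mol too small. Written as one difference, the barrier in electronic energy above the separated molecules at ωB97M-V/def2-TZVP//B3LYP-D3(BJ)/def2-SVP in the gas phase of the allyl member lies 1.5 kcal/mol below that of the ethyl member.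

Now to the transition state of each member. Bond orders are Wiberg bond orders in the IAO basis, at B3LYP-D3(BJ)/def2-SVP. The group that was changed sits next to C1 and O4, and the bonds to ask about are C1-C2 and O4-C7: how far has each come in the two members? Set side by side, the two members are about the same in the mean share of their change in bond order that the two forming bonds have made, the share of its change in bond order that C1-C2 has made, the share of its change in bond order that O4-C7 has made and the synchronicity, all at the transition state. As for the place on the path, the transition state is central in both members.

That leaves where the step ends, in the ring as drawn for each member, and the reaction energy in electronic energy between the separate, relaxed molecules of the two sides at ωB97M-V/def2-TZVP//B3LYP-D3(BJ)/def2-SVP in the gas phase for the ethyl member, -31.6 kcal/mol, and that for the allyl member, -32.5 kcal/mol, are about the same. Last come the two barriers once more, and the barrier in electronic energy above the separated molecules at B3LYP-D3(BJ)/def2-SVP in the gas phase for the allyl member, 0.4 kcal/mol, is lower than that for the ethyl member, 1.9 kcal/mol.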